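Look at `C[C:5](C)([CH:3]=[O:9])[C:6](O)=[CH2:8]` with me and read off what sits where. C5 is a quaternary carbon: it carries two methyl groups, the aldehyde carbon C3 with its oxygen O9, and the enol carbon C6. C6 bears a hydroxyl group and is double-bonded to the terminal carbon C8, and C8 holds H8. What must happen to reach `C[C:5](C)=[CH:3][OH:9]` and `[CH:8]#[C:6]O`? O9-H8 forms. H8-C8 breaks. C5-C6 breaks. C6-C8 goes from a double bond as drawn to a triple bond as drawn, C5-C3 rises to a double bond, and C3-O9 drops to a single bond. The reacting atoms form a ring of six atoms at the transition state.

What would you say from the structures alone? The forecaster reasoned that a hydrogen taken from a vinylic carbon should be costly to move. It thought that building a triple bond out of an enol while cutting a bond to a quaternary carbon should cost a great deal. The forecaster judged that the methyl groups on C5 and the hydroxyl group on C6 would help only slightly, so it expected a high barrier. The forecaster argued that the products should lie well above the reactant, so the transition state should be late. For the hydrogen, it expected H8-C8 to change before O9-H8, since the forecaster pictured the oxygen capturing the hydrogen only near the end. The path was expected to run through one saddle in one stage.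

Now walk the path. Two conventions come before anything else: the level is B3LYP-D3(BJ)/def2-SVP in the gas phase and the energies are given in electronic energy, unless something else is named; a barrier is counted from the minimum at the reactant end of the path. And by bond order is meant the Wiberg bond order in the IAO basis, by charge the IAO charge.

Where do the three bonds stand near the start of the stretch? Look at the distance from O9 to H8 and at the link between the quaternary carbon and the enol carbon: at 1% of the stretch of the path in which the bonds change the electronic energy at B3LYP-D3(BJ)/def2-SVP in the gas phase is 16.3 kcal/mol above the minimum at the reactant end of the path, with O9-H8 at 2.03 Å (bond order 0.02), H8-C8 at 1.09 Å (0.93), C5-C6 at 1.73 Å (0.86).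

Where is the top? The transition state lies at 66% of the stretch of the path in which the bonds change. The energy there makes a barrier in electronic energy above the minimum at the reactant end of the path at B3LYP-D3(BJ)/def2-SVP in the gas phase that comes to 70.9 kcal/mol. On the same geometry, the second level yields a barrier in electronic energy above the minimum at the reactant end of the path at ωB97M-V/def2-TZVP//B3LYP-D3(BJ)/def2-SVP in the gas phase that comes to 77.1 kcal/mol. About the height, the blind forecast of 58.0 kcal/mol for the barrier in electronic energy above the minimum at the reactant end of the path at B3LYP-D3(BJ)/def2-SVP in the gas phase lies 12.9 kcal/mol under the calculated value.

How does the top sit relative to the bond changes? The blind forecast that the transition state would be late holds: judged by how far the bond changes have come, the transition state is late.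

Next, look just past the top and ask which partner H8 is attached to and what remains between C5 and C6: at 74% of the stretch of the path in which the bonds change the electronic energy at B3LYP-D3(BJ)/def2-SVP in the gas phase is 68.5 kcal/mol above the minimum at the reactant end of the path, with O9-H8 at 1.04 Å (bond order 0.65), H8-C8 at 1.59 Å (0.21), C5-C6 at 2.53 Å (0.12).

What about the hydrogen's two bonds at the saddle point? H8-C8 and O9-H8 are about equally far along at the transition state. Along the stretch, H8-C8 reaches half of its change at 63% of the stretch of the path in which the bonds change, and O9-H8 reaches half of its change at 64% of that stretch. On the sequence of these two, the blind forecast that H8-C8 would change before O9-H8 along the path stays open: the calculation does not settle it.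

One question remains, the shape of the path as a whole. The forecast that the path would run in one stage holds: the path has a single stage.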